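Reading the drawn step: `F[C:3](=[CH2:5])/[CH:8]=[CH:2]/CCC/[CH:4]=[CH:9]/F>>F[C:3]1=[CH:8][C@H:2]2CCC[C@@H:4]2[C@@H:9](F)[CH2:5]1`. Fluorine sits on C3, an inner carbon of the conjugated pair of double bonds, and on C9, the end of the other double bond that is not tied to the chain. C5 is a methylene end with no substituent. C2 and C4 each carry one end of the chain of three methylene groups that links the two halves. As drawn, from left to right, this step is an intramolecular Diels-Alder reaction. Two bonds form, C5-C9 and C2-C4. C3-C8 rises to a double bond. C5-C3, C8-C2 and C9-C4 each drops to a single bond. In the product, C2-C4 closes a five-membered ring with the chain, and C5-C9 closes a six-membered ring that carries both fluorines.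

The saddle point and the minima on both sides were optimised at B3LYP-D3(BJ)/def2-SVP in gas phase, and the saddle point has a trans ring fusion. Every other level here is a single point on those geometries. How high is the barrier for this step, what is the reaction energy, and how far do the numbers differ from level to level?

Unless something else is named, barriers are counted from the reactant at its lowest located minimum and given in electronic energy, in the gas phase, at B3LYP-D3(BJ)/def2-SVP. For this step the calculation finds a barrier that comes to 28.3 kcal/mol in electronic energy above the reactant at its lowest located minimum at B3LYP-D3(BJ)/def2-SVP in the gas phase. Next to it stands a reaction energy that comes to -34.2 kcal/mol in electronic energy between the reactant and the product, each at its lowest located minimum at B3LYP-D3(BJ)/def2-SVP in the gas phase.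

The next level changes the basis set alone. That single point yields a barrier that comes to 28.4 kcal/mol in electronic energy above the reactant at its lowest located minimum at B3LYP-D3(BJ)/6-31G(d)//B3LYP-D3(BJ)/def2-SVP in the gas phase. For the whole step it has a reaction energy that comes to -34.2 kcal/mol in electronic energy between the reactant and the product, each at its lowest located minimum at B3LYP-D3(BJ)/6-31G(d)//B3LYP-D3(BJ)/def2-SVP in the gas phase. From B3LYP-D3(BJ)/def2-SVP to B3LYP-D3(BJ)/6-31G(d)//B3LYP-D3(BJ)/def2-SVP the barrier, counted from the reactant at its lowest located minimum, moves by 0.1 kcal/mol: the two values count as about the same; both barriers are in electronic energy in the gas phase.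

Now a second functional, on the basis set of the geometry's own level. Here the calculation has a barrier that comes to 31.7 kcal/mol in electronic energy above the reactant at its lowest located minimum at ωB97X-D/def2-SVP//B3LYP-D3(BJ)/def2-SVP in the gas phase. The step itself comes with a reaction energy that comes to -42.2 kcal/mol in electronic energy between the reactant and the product, each at its lowest located minimum at ωB97X-D/def2-SVP//B3LYP-D3(BJ)/def2-SVP in the gas phase. From B3LYP-D3(BJ)/def2-SVP to ωB97X-D/def2-SVP//B3LYP-D3(BJ)/def2-SVP the barrier, counted from the reactant at its lowest located minimum, rises by 3.4 kcal/mol; both barriers are in electronic energy in the gas phase.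

Same functional, other basis set. This single point yields a barrier that comes to 33.1 kcal/mol in electronic energy above the reactant at its lowest located minimum at ωB97X-D/6-311+G(d,p)//B3LYP-D3(BJ)/def2-SVP in the gas phase. Beside it goes a reaction energy that comes to -38.4 kcal/mol in electronic energy between the reactant and the product, each at its lowest located minimum at ωB97X-D/6-311+G(d,p)//B3LYP-D3(BJ)/def2-SVP in the gas phase. From B3LYP-D3(BJ)/def2-SVP to ωB97X-D/6-311+G(d,p)//B3LYP-D3(BJ)/def2-SVP the barrier, counted from the reactant at its lowest located minimum, rises by 4.8 kcal/mol; both barriers are in electronic energy in the gas phase.

Third functional, on that same basis set. The computed values are a barrier that comes to 31.2 kcal/mol in electronic energy above the reactant at its lowest located minimum at M06-2X/6-311+G(d,p)//B3LYP-D3(BJ)/def2-SVP in the gas phase and, for the whole step, a reaction energy that comes to -36.7 kcal/mol in electronic energy between the reactant and the product, each at its lowest located minimum at M06-2X/6-311+G(d,p)//B3LYP-D3(BJ)/def2-SVP in the gas phase. From B3LYP-D3(BJ)/def2-SVP to M06-2X/6-311+G(d,p)//B3LYP-D3(BJ)/def2-SVP the barrier, counted from the reactant at its lowest located minimum, rises by 2.9 kcal/mol; both barriers are in electronic energy in the gas phase.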